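`CC[C@:3]1(c2cccc([N+](=O)[O-])c2)[CH2:6][C:8](=O)[O:1]1`

C3 carries an ethyl group and a phenyl ring with a nitro group in the meta position, and it is also bonded to the ring oxygen O1 and to the methylene carbon C6: the reaction as drawn is `CC[C@:3]1(c2cccc([N+](=O)[O-])c2)[CH2:6][C:8](=O)[O:1]1>>CC[C:3](c1cccc([N+](=O)[O-])c1)=[CH2:6].O=[C:8]=[O:1]`.

The step drawn here, read from left to right, is a loss of carbon dioxide from a beta-lactone ([2+2] cycloreversion to an alkene).

What is the starting molecule? It is `CC[C@:3]1(c2cccc([N+](=O)[O-])c2)[CH2:6][C:8](=O)[O:1]1`, with a four-membered ring made of O1, C3, C6 and C8. C8 is the carbonyl carbon of that ring: it bears a doubly bonded oxygen outside the ring and is singly bonded to O1 and to C6. C6 bears two hydrogens beside its two ring bonds. C3 bears no hydrogen. Its four substituents are all different, and it is drawn as a stereocentre.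

Which bonds change? All four bonds of the ring are involved. Two of them break, C6-C8 and C3-O1, and these two share no atom. The other two remain: C6-C3 rises to a double bond, and O1-C8 rises to a double bond.

Where do the atoms end up? C3 and C6 are found in `[CH2:6]=[C:3](CC)c1cccc([N+](=O)[O-])c1`, an alkene with a methylene end at C6. C3 bears the ethyl group and the nitrophenyl ring as before, and it is a stereocentre no longer. C8 and O1 are found in `O=[C:8]=[O:1]`, where C8 has a double bond to each of its two oxygens.

Does anything change in the substituents? As drawn, the ethyl group, the phenyl ring and the nitro group have the same bonds on both sides of the arrow.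

Both barriers count from the reactant at its lowest located minimum, at B3LYP-D3(BJ)/def2-SVP in the gas phase, with geometries and harmonic frequencies of that level; in this class one molecule passes through the saddle point. The energy that vibrations keep at absolute zero, the zero-point energy, differs between starting point and saddle point: that difference is added. 34.1 kcal/mol in electronic energy, 31.9 kcal/mol with zero-point energy: a correction of -2.2 kcal/mol. Over 170 counted reactions of the class: a median of -2.4 kcal/mol, -2.8 kcal/mol to -2.0 kcal/mol for four in five. Taking 2.4 kcal/mol off the electronic barrier of each of these reactions gave the one with zero-point energy to within 0.4 kcal/mol in at least four cases in five: the margin to keep. Here: 31.7 kcal/mol with the median correction, 31.9 kcal/mol by the calculation: 0.2 kcal/mol apart, inside the margin.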